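Which bonds have to be made and broken in `N#C[C:2]1=[CH:8]C[CH:4]=[CH:9]1.C[C:3](C1CC1)=[S:1]>>C[C@:3]1(C2CC2)[C@H:8]2C[C@H:4]([CH:9]=[C:2]2C#N)[S:1]1`, and what does the calculation give for the barrier of this step?

Two bonds have to form, C8-C3 and C4-S1, and C3-S1 drops to a single bond.

As drawn, from left to right, this step is a hetero-Diels-Alder reaction of a diene with a thiocarbonyl compound.

The diene is a cyclopentadiene ring with its double bonds at C8-C2 and C9-C4. A methylene group links C8 and C4, and C2 carries the cyano group. The thiocarbonyl partner has a methyl group and a cyclopropyl group on C3, which is joined to S1. C8 and C4 are the ends of the diene: C8 takes C3, and C4 takes S1. Within the diene, C8-C2 and C9-C4 each drop to a single bond, and C2-C9 rises to a double bond. The product is bicyclic: a new six-membered ring holds S1 and is bridged by the methylene group, with C8 and C4 as the bridgeheads, and C3 now bears S1 and C8 beside its methyl and cyclopropyl groups. The transition state is exo, with cyclopropyl as the reference group, and at the saddle point the reacting atoms form a ring of six atoms.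

On geometries from B3LYP-D3(BJ)/def2-SVP throughout: electronic energies in the gas phase, with barriers from the separated molecules. This step's barrier reads 5.6 kcal/mol at B3LYP-D3(BJ)/def2-SVP and 9.7 kcal/mol at B3LYP-D3(BJ)/def2-TZVP, a move by +4.1 kcal/mol. The median move among 148 steps of its class computed alike is +3.6 kcal/mol; between +2.6 kcal/mol and +4.5 kcal/mol fall eight of ten moves: this step lies inside that span. What carries over to a next step computed alike is the barrier at B3LYP-D3(BJ)/def2-SVP plus the class's median, with an allowance of 1.0 kcal/mol, as an estimate of the barrier at B3LYP-D3(BJ)/def2-TZVP: no fewer than eight of ten counted steps lay within the allowance. Taken as it is, this step's barrier at B3LYP-D3(BJ)/def2-SVP misses the one at B3LYP-D3(BJ)/def2-TZVP by 4.1 kcal/mol; the median puts the sum at 9.2 kcal/mol, a distance of 0.5 kcal/mol: within the allowance. This step is not among the 148 steps counted.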